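The bonds to be made and broken can be read from `CO/[CH:6]=[CH:9]/[CH:4]=[CH2:7].O=C1C=CC(=O)[CH:3]=[C:1]1F>>CO[C@@H:6]1[CH:9]=[CH:4][CH2:7][C@@H:3]2C(=O)C=CC(=O)[C@:1]12F`: C7-C3 forms, C6-C1 forms, and none breaks. In the diene, C7-C4 drops to a single bond, C9-C6 drops to a single bond and C4-C9 rises to a double bond. In the dienophile, C3-C1 drops to a single bond. C7 is the methylene end of the diene, and C6, the other end, carries the methoxy group. C3 bears a hydrogen atom and C1 bears the fluorine atom; each stands next to one of the two carbonyl groups of the dienophile's six-membered ring. C3 and C1 then belong to both rings of the product. As drawn, from left to right, this step is a Diels-Alder reaction.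

The saddle point and the minima on both sides were optimised at B3LYP-D3(BJ)/def2-SVP; the other two levels, PBE0-D3(BJ)/def2-TZVP and ωB97M-V/def2-TZVP, are single points on those geometries. At that saddle point the reacting atoms form a ring of six atoms, and the arrangement is endo. How high is the barrier at the level of the geometry? How far does the number differ at each single-point level? And what does the reaction energy read at each of the three?

Unless something else is named, an energy here is an electronic energy at B3LYP-D3(BJ)/def2-SVP in the gas phase, and a barrier is counted from the separated molecules. In the calculation, from B3LYP-D3(BJ)/def2-SVP to PBE0-D3(BJ)/def2-TZVP//B3LYP-D3(BJ)/def2-SVP the barrier, counted from the separated molecules, rises by 2.4 kcal/mol; both barriers are in electronic energy in the gas phase. For the remaining single point, from B3LYP-D3(BJ)/def2-SVP to ωB97M-V/def2-TZVP//B3LYP-D3(BJ)/def2-SVP the barrier, counted from the separated molecules, rises by 8.5 kcal/mol; both barriers are in electronic energy in the gas phase. Now the barriers themselves, in the order of those shifts. As computed, level after level on the same structures (the saddle point and the minima on both sides, from B3LYP-D3(BJ)/def2-SVP), the barrier in electronic energy above the separated molecules in the gas phase reads 2.5 kcal/mol at B3LYP-D3(BJ)/def2-SVP, 4.9 kcal/mol at PBE0-D3(BJ)/def2-TZVP and 11.0 kcal/mol at ωB97M-V/def2-TZVP.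

The energy of the whole step comes next, in the same order. The passage from the two reactants to the fused product carries a reaction energy of -38.0 kcal/mol in electronic energy between the separate, relaxed molecules of the two sides at B3LYP-D3(BJ)/def2-SVP in the gas phase. The same two ends of the step show a reaction energy of -38.5 kcal/mol in electronic energy between the separate, relaxed molecules of the two sides at PBE0-D3(BJ)/def2-TZVP//B3LYP-D3(BJ)/def2-SVP in the gas phase. Last in the order stands a reaction energy of -40.5 kcal/mol in electronic energy between the separate, relaxed molecules of the two sides at ωB97M-V/def2-TZVP//B3LYP-D3(BJ)/def2-SVP in the gas phase.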